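Which bonds change in `F[B:8](F)[CH2:9]/[CH:4]=[CH:5]/c1ccc(Br)cc1>>F[B:8](F)[C@@H:5](c1ccc(Br)cc1)[CH:4]=[CH2:9]`, and where does this step stand among its relatives?

Take the bonds that have to be made and broken: B8-C5 is the new bond and B8-C9 is lost. As drawn, from left to right, this step is a 1,3-borotropic shift of an allylboron compound.

Start on the left, with `F[B:8](F)[CH2:9]/[CH:4]=[CH:5]/c1ccc(Br)cc1`. B8 is a boron atom with three neighbours: two fluorines and the carbon C9. C9 is a methylene carbon, joined to B8 and to C4. C4 and C5 share the double bond, each with one hydrogen, and the drawing sets C9 and the aryl ring trans across it. That ring is attached at C5 and carries a bromine para to the point of attachment.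

Now the right side, `[CH2:9]=[CH:4][C@@H:5]([B:8](F)F)c1ccc(Br)cc1`. This is again an allylboron compound, with the boron on the carbon that holds the ring. C5 has four different neighbours here: B8, C4, the ring and a hydrogen, and the drawing gives it one defined configuration. C9-C4 rises to a double bond, and C4-C5 drops to a single bond. C9 is now the terminal carbon of the alkene, with two hydrogens. On the left the double bond is attached directly to the ring; on the right, the saturated carbon C5 stands between them.

Each reaction energy is taken between the reactant and the product, each at its lowest located minimum; the comparison is of electronic energies in the gas phase; both levels are run on one set of geometries, from B3LYP-D3(BJ)/def2-SVP.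

From B3LYP/def2-SVP to B3LYP-D3(BJ)/def2-SVP this step's reaction energy goes from 8.3 kcal/mol to 6.7 kcal/mol: the reaction energy shifts by -1.6 kcal/mol.

In this class, with 211 steps counted, the median shift is -1.9 kcal/mol, with eight of ten between -2.9 kcal/mol and -0.8 kcal/mol; this step, one of those counted, lies inside that span.

With a further step of this class in hand, the reaction energy at B3LYP-D3(BJ)/def2-SVP is estimated as the one at B3LYP/def2-SVP less 1.9 kcal/mol, usually to within 1.1 kcal/mol (how far the span above reaches from its median); the margin is on the shift between the two levels alone, not on how accurate either level is.

Applied to this step, the rule turns 8.3 kcal/mol into 6.4 kcal/mol (less 1.9 kcal/mol), against 6.7 kcal/mol at B3LYP-D3(BJ)/def2-SVP, 0.3 kcal/mol away, inside the margin.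

How often such an estimate holds was counted on some computed cases of the class; for further cases it may hold less often.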